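`O=[N+]([O-])c1ccc(-c2cn[c:8]([N:9]=[N+:3]=[N-:1])[n:7]c2)cc1`

The azide group sits on C8, the ring carbon between two ring nitrogens, one of which is N7. Within the azide, N9 is bound to C8, N3 stands in the middle and N1 at the end of the chain. The nitrophenyl group sits on the ring carbon across from C8, with the nitro group at the para position of its benzene ring. The step as drawn is `O=[N+]([O-])c1ccc(-c2cn[c:8]([N:9]=[N+:3]=[N-:1])[n:7]c2)cc1>>O=[N+]([O-])c1ccc(-c2cn[c:8]3[n:9][n:3][n:1][n:7]3c2)cc1`. The step drawn here, read from left to right, is an azide-tetrazole ring closure. N7-N1 forms and no bond breaks. The product carries a five-membered tetrazole ring fused to the six-membered ring.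

From the structures one would expect the cost to lie in the azide chain, which would have to bend from its extended form toward N7. The forecaster reasoned that two nitrogens bearing lone pairs must approach against their mutual repulsion. It reasoned that this bending and approach should make up a good part of the barrier. For the balance between the two forms, the forecaster argued that the nitrophenyl group would pull density out of the ring and push the equilibrium back toward the open azide. The forecaster assumed that the gas phase would withhold the dipolar stabilisation of the fused ring. Even so, it expected the closed form to lie lower in electronic energy, since it mistakenly took two ring nitrogens to share the positive character, which resonance puts on N7 but not on the other pyrimidine nitrogen, and since the tetrazole should gain a full aromatic ring.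

How high is the barrier? Unless something else is named, an energy here is an electronic energy at ωB97M-V/def2-TZVP on geometries from B3LYP-D3(BJ)/def2-SVP in the gas phase, and a barrier is counted from the reactant at its lowest located minimum. The calculation finds a barrier in electronic energy above the reactant at its lowest located minimum at ωB97M-V/def2-TZVP//B3LYP-D3(BJ)/def2-SVP in the gas phase that comes to 24.5 kcal/mol. The blind forecast of 22.0 kcal/mol for the barrier in electronic energy above the reactant at its lowest located minimum at ωB97M-V/def2-TZVP//B3LYP-D3(BJ)/def2-SVP in the gas phase was 2.5 kcal/mol too low.

A second starting point is the minimum at the reactant end of the path, and the count from there gives a barrier in electronic energy above the minimum at the reactant end of the path at ωB97M-V/def2-TZVP//B3LYP-D3(BJ)/def2-SVP in the gas phase that comes to 24.5 kcal/mol.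

The same geometries can also be carried to other levels of theory. Set side by side, the barrier in electronic energy above the reactant at its lowest located minimum in the gas phase, always with the saddle point and the minima on both sides as optimised at B3LYP-D3(BJ)/def2-SVP, comes to 25.3 kcal/mol at B3LYP-D3(BJ)/def2-SVP, 25.1 kcal/mol at B3LYP-D3(BJ)/def2-TZVP, 26.4 kcal/mol at ωB97X-D/def2-TZVP and 24.5 kcal/mol at ωB97M-V/def2-TZVP. Within one functional, going from B3LYP-D3(BJ)/def2-SVP to B3LYP-D3(BJ)/def2-TZVP//B3LYP-D3(BJ)/def2-SVP, in electronic energy in the gas phase, moves the barrier, counted from the reactant at its lowest located minimum, by 0.2 kcal/mol, which counts as about the same.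

The step ends at the fused tetrazole. It has a reaction energy of 1.9 kcal/mol in electronic energy between the minima at the two ends of the path at ωB97M-V/def2-TZVP//B3LYP-D3(BJ)/def2-SVP in the gas phase. It also has a reaction energy of 7.4 kcal/mol in electronic energy between the minima at the two ends of the path at B3LYP-D3(BJ)/def2-SVP in the gas phase. The closure further shows a reaction energy of 2.0 kcal/mol in electronic energy between the separate, relaxed molecules of the two sides at ωB97M-V/def2-TZVP//B3LYP-D3(BJ)/def2-SVP in the gas phase. The blind forecast of -4.0 kcal/mol for the reaction energy in electronic energy between the separate, relaxed molecules of the two sides at ωB97M-V/def2-TZVP//B3LYP-D3(BJ)/def2-SVP in the gas phase was 6.0 kcal/mol too low.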